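The methyl member: `C[C:7]1=[CH:3]C[CH:5]=[CH:2]1.FC(F)(F)[CH:4]=[O:9]>>C[C:7]1=[CH:2][C@@H:5]2C[C@H:3]1[C@@H:4](C(F)(F)F)[O:9]2`

The cyano member: `N#C[C:7]1=[CH:3]C[CH:5]=[CH:2]1.FC(F)(F)[CH:4]=[O:9]>>N#C[C:7]1=[CH:2][C@H:5]2C[C@@H:3]1[C@H:4](C(F)(F)F)[O:9]2`

The pair shown is made of two reactions of a single class: from left to right as drawn, a hetero-Diels-Alder reaction of a diene with a heterodienophile each time.

One group differs between the two drawings: C7 carries a methyl group in the methyl member and a cyano group in the cyano member. The labels run alike in both, so one account does for the pair. Left-hand side, each time: two molecules. One is a five-membered carbon ring with double bonds between C3 and C7 and between C2 and C5, and a methylene carbon linking C3 to C5. The other is an aldehyde, with C4 double-bonded to O9 and a trifluoromethyl group on C4. Right-hand side, each time: one bicyclic molecule. New there are C3-C4 and C5-O9, two bonds that form and close a six-membered ring of C3, C4, O9, C5, C2 and C7, with the methylene carbon as a bridge between C3 and C5. Gone are the three double bonds of the left-hand side: C3-C7, C2-C5 and C4-O9 each drop to a single bond, and C7-C2 rises to a double bond. The changed group sits on C7 on both sides. C7 is itself an atom whose bonds change, at C3-C7 and C7-C2, and it stands next to C3, where a new bond forms.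

For both members the reaction energy is taken between the separate, relaxed molecules of the two sides, right-hand side less left-hand side; structures are not part of the comparison: reactants and products are those of B3LYP-D3(BJ)/def2-SVP, and so are the harmonic frequencies; two reaction energies within 1.0 kcal/mol of each other are too close to call; otherwise the more negative one is named as the lower; only the kind of energy changes; level and medium stay B3LYP-D3(BJ)/def2-SVP and the gas phase; in the free energies the temperature is 298.15 K and each molecule is an ideal gas at 1 atm; both reactions join two molecules into one; the entropy lost with the free motion of two molecules enters only the free energy, with a plus sign.

In electronic energy, -20.7 kcal/mol is computed as the reaction energy of the methyl member, -18.6 kcal/mol as that of the cyano member; the difference comes to 2.1 kcal/mol, and the lower value belongs to the methyl member.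

In free energy the reaction energy of the methyl member is -1.2 kcal/mol and that of the cyano member 0.8 kcal/mol; the difference comes to 2.0 kcal/mol, and the lower value belongs to the methyl member.

Run the cyano member's reaction forwards and the methyl member's backwards, on paper: the energy of that exchange is the cyano member's reaction energy less the methyl member's.

As the kind of energy changes, the methyl member's reaction energy shifts by +19.5 kcal/mol, the cyano member's by +19.4 kcal/mol; with its sign, the difference is +2.1 kcal/mol before and +2.0 kcal/mol after the change, 0.1 kcal/mol apart.

From 470 reactions of this class 479 pairs were formed and counted: the median shift of a reaction energy is 18.9 kcal/mol in size, the median change of a difference 0.3 kcal/mol; eight in ten differences change by 0.7 kcal/mol or less; a lower member can be named in electronic energy in 337 pairs: in free energy the same member is lower in 317, the other in none, and the call is too close in 20; this pair was itself counted.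

Looking ahead to the next pair of this class, the difference in free energy can be put equal to the one in electronic energy, a rule that is off by 0.7 kcal/mol or less eight times out of ten; the lower member stays the lower in 317 of 337 pairs that can be ranked; single reaction energies are shifted at least twice as much, 18.9 kcal/mol against 0.3 kcal/mol in the median; the accuracy of the harmonic treatment is not what these counts test.

In this pair the difference changes by 0.1 kcal/mol, within the rule's 0.7 kcal/mol; the ranking is the same both times: the methyl member lies lower in electronic energy and in free energy.

How often such an estimate holds was counted on some computed cases of the class; for further cases it may hold less often.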